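`Fc1cc(F)cc([C:9]([CH:8]=[C:10]=[O:2])=[O:5])c1.[CH:6]#[CH:4]`

Two bonds have to be made, O5-C6 and C10-C4, in `Fc1cc(F)cc([C:9]([CH:8]=[C:10]=[O:2])=[O:5])c1.[CH:6]#[CH:4]>>Fc1cc(F)cc(-[c:9]2[cH:8][c:10](=[O:2])[cH:4][cH:6][o:5]2)c1`. None is drawn as breaking. In the same step O5-C9 drops to a single bond, C8-C10 drops to a single bond, C9-C8 rises to a double bond, and C6-C4 goes from a triple to a double bond. The product holds a six-membered ring. As drawn, from left to right, this step is a [4+2] cycloaddition of an alpha-oxoketene with an alkyne to a 4H-pyran-4-one.

What does "the barrier" of this step mean? Before any figure can be trusted, three things have to be known. From where is the climb counted? By which method is the energy obtained? In which medium do the molecules sit?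

A convention has to be fixed at the start: what follows is electronic energy at ωB97M-V/def2-TZVP on geometries from B3LYP-D3(BJ)/def2-SVP in the gas phase wherever nothing else is named, with each barrier counted from the separated molecules. On that footing the step has to clear a barrier in electronic energy above the separated molecules at ωB97M-V/def2-TZVP//B3LYP-D3(BJ)/def2-SVP in the gas phase that comes to 22.3 kcal/mol.

What happens if the count starts elsewhere? The two partners also form a complex, and the same saddle point then carries a barrier in electronic energy above the complex of the two partners at ωB97M-V/def2-TZVP//B3LYP-D3(BJ)/def2-SVP in the gas phase that comes to 25.5 kcal/mol. How far apart do the two zeros lie at the level that supplied the geometries? Counted from the complex of the two partners the barrier in electronic energy at B3LYP-D3(BJ)/def2-SVP in the gas phase is 5.2 kcal/mol higher than counted from the separated molecules. Keep basis-set superposition in mind: with a double-zeta basis, partners that sit close use each other's basis functions, so the complex and the saddle point both come out a few kcal/mol too low relative to the separated molecules.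

Now hold the structures still and change the method alone: what becomes of the count from the separated molecules? The barrier in electronic energy above the separated molecules in the gas phase, always with the saddle point and the minima on both sides as optimised at B3LYP-D3(BJ)/def2-SVP, comes to 14.4 kcal/mol at B3LYP-D3(BJ)/def2-SVP, 17.1 kcal/mol at B3LYP/6-31G(d), 22.3 kcal/mol at M06-2X/6-311+G(d,p), 22.1 kcal/mol at ωB97X-D/6-311+G(d,p) and 22.3 kcal/mol at ωB97M-V/def2-TZVP. How large is each shift against the level that supplied the geometries? Set against B3LYP-D3(BJ)/def2-SVP, B3LYP/6-31G(d)//B3LYP-D3(BJ)/def2-SVP raises the barrier, counted from the separated molecules, by 2.7 kcal/mol, both in electronic energy in the gas phase. Next, set against B3LYP-D3(BJ)/def2-SVP, M06-2X/6-311+G(d,p)//B3LYP-D3(BJ)/def2-SVP raises the barrier, counted from the separated molecules, by 7.9 kcal/mol, both in electronic energy in the gas phase. And set against B3LYP-D3(BJ)/def2-SVP, ωB97X-D/6-311+G(d,p)//B3LYP-D3(BJ)/def2-SVP raises the barrier, counted from the separated molecules, by 7.7 kcal/mol, both in electronic energy in the gas phase.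

The medium remains to be examined. What does a continuum around the molecules do to the climb? Going from the gas phase to a conductor-like polarizable continuum model of toluene at B3LYP-D3(BJ)/def2-SVP, in electronic energy, raises the barrier, counted from the separated molecules, by 1.7 kcal/mol. Does the answer stay put from one continuum to the next? Here going from the gas phase to a conductor-like polarizable continuum model of acetonitrile at B3LYP-D3(BJ)/def2-SVP, in electronic energy, raises the barrier, counted from the separated molecules, by 3.2 kcal/mol. Then going from the gas phase to the SMD (solvation model based on density) continuum model of acetonitrile at B3LYP-D3(BJ)/def2-SVP, in electronic energy, raises the barrier, counted from the separated molecules, by 2.5 kcal/mol.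

Where does the step lead? The step ends with a reaction energy of -53.7 kcal/mol in electronic energy between the minima at the two ends of the path at ωB97M-V/def2-TZVP//B3LYP-D3(BJ)/def2-SVP in the gas phase. The path shows a reaction energy of -59.2 kcal/mol in electronic energy between the minima at the two ends of the path at B3LYP-D3(BJ)/def2-SVP in the gas phase.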